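Start with what is drawn. The diene `[CH2:1]=[CH:2][C:5](=[CH2:7])F` carries a fluorine on the inner carbon C5, while its ends C1 and C7 are plain methylene groups. The alkene partner `[CH2:4]=[CH:3]C(=O)NC` has the N-methyl amide carbonyl attached to C3, and C4 is an unsubstituted methylene end. Two bonds form: C1-C4 closes on one side and C7-C3 closes on the other. C1-C2, C5-C7 and C4-C3 each drop to a single bond, and C2-C5 rises to a double bond. The product `CNC(=O)[C@H:3]1[CH2:4][CH2:1][CH:2]=[C:5](F)[CH2:7]1` is a cyclohexene with the fluorine on its remaining double bond and the amide on C3. At the transition state the reacting atoms form a ring of six atoms, in the exo arrangement, with the amide carbonyl s-cis to the reacting C4-C3 double bond.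

The forecaster reasoned that the carbonyl next to the alkene would help the addition, but that a secondary amide would help less than an ester or an aldehyde. It thought the fluorine would leave the diene almost unchanged, and it expected the unsubstituted ends to meet without trouble. The forecaster judged that the exo path should lie slightly above the best endo one. For the reaction energy it reasoned that trading two pi bonds for two sigma bonds while building the ring should release a lot of energy.

Before any energy, the convention: barriers are counted from the separated molecules; unless something else is named they are given in electronic energy, in the gas phase, at ωB97M-V/def2-TZVP//B3LYP-D3(BJ)/def2-SVP. For this saddle point the calculation finds a barrier of 18.4 kcal/mol in electronic energy above the separated molecules at ωB97M-V/def2-TZVP//B3LYP-D3(BJ)/def2-SVP in the gas phase. On the height of the climb, the blind forecast of 22.0 kcal/mol for the barrier in electronic energy above the separated molecules at ωB97M-V/def2-TZVP//B3LYP-D3(BJ)/def2-SVP in the gas phase came out 3.6 kcal/mol too high. The product side comes with a -47.3 kcal/mol reaction energy in electronic energy between the separate, relaxed molecules of the two sides at ωB97M-V/def2-TZVP//B3LYP-D3(BJ)/def2-SVP in the gas phase. The blind forecast of -40.0 kcal/mol for the reaction energy in electronic energy between the separate, relaxed molecules of the two sides at ωB97M-V/def2-TZVP//B3LYP-D3(BJ)/def2-SVP in the gas phase came out 7.3 kcal/mol too high.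

The same saddle point can be quoted in other kinds of energy. With the vibrations of the resting molecules counted in, going from electronic energy to electronic energy with zero-point energy at B3LYP-D3(BJ)/def2-SVP in the gas phase raises the barrier, counted from the separated molecules, by 1.8 kcal/mol. Next in line, going from electronic energy to enthalpy at B3LYP-D3(BJ)/def2-SVP in the gas phase moves the barrier, counted from the separated molecules, by 0.9 kcal/mol, which counts as about the same. The free energy of activation is the free energy of the transition state minus that of the starting molecules, and it is the quantity that enters a rate. The calculation arrives at a barrier of 33.2 kcal/mol in free energy (harmonic, 1 atm) above the separated molecules at ωB97M-V/def2-TZVP//B3LYP-D3(BJ)/def2-SVP in the gas phase. Treating the softest vibrations differently leads to a barrier of 33.8 kcal/mol in free energy (low modes after Grimme, 1 atm) above the separated molecules at ωB97M-V/def2-TZVP//B3LYP-D3(BJ)/def2-SVP in the gas phase. Changing the standard state as well leaves a barrier of 31.9 kcal/mol in free energy (low modes after Grimme, 1 M) above the separated molecules at ωB97M-V/def2-TZVP//B3LYP-D3(BJ)/def2-SVP in the gas phase.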